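`COC[C:4]#[N+:1][CH2-:5].CN(C)[C:9]#[N:2]`

Take nothing on trust, and begin with what is drawn. C4 carries a methoxymethyl group and is tied by a triple bond to N1, which bears a positive formal charge. N1 also holds C5, a methylene end with a negative formal charge. The atoms C4, N1 and C5 thus make one chain. In the other molecule, C9 carries a dimethylamino group and is tied by a triple bond to N2, and these two atoms have no formal charge.

The drawn step is `COC[C:4]#[N+:1][CH2-:5].CN(C)[C:9]#[N:2]>>COC[C:4]1=[N:1][CH2:5][N:2]=[C:9]1N(C)C`

The step drawn here, read from left to right, is a 1,3-dipolar cycloaddition of a nitrile ylide to a cyano group.

Two bonds form: C4-C9 and C5-N2. Each joins an end of the chain to an end of the cyano group. The methoxymethyl group stays on C4 and the dimethylamino group stays on C9. The product as drawn holds a five-membered ring. In that drawing, C9-N2 and C4-N1 are double bonds, where the reactants have triple ones. The formal charges of the drawing are gone as well.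

A drawing carries no energy, and a sceptic wants the terms of the count settled at the outset. The level is B3LYP-D3(BJ)/def2-SVP in the gas phase, the energies are given in electronic energy and a barrier is counted from the complex of the two partners, unless something else is named. By bond order is meant the Wiberg bond order in the IAO basis, by charge the IAO charge.

Take the pairs C4 with C9 and C5 with N2: what separates them on the way up? The point at 24% of the stretch of the path in which the bonds change has an electronic energy at B3LYP-D3(BJ)/def2-SVP in the gas phase of 14.2 kcal/mol above the complex of the two partners, with 2.54 Å for C4-C9 (bond order 0.15), 2.36 Å for C5-N2 (0.15).

Where does the transition state lie? The transition state comes at 33% of the stretch of the path in which the bonds change.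

How high does the calculation put that saddle point? The climb comes out as a 14.9 kcal/mol barrier at B3LYP-D3(BJ)/def2-SVP in the gas phase, in electronic energy, above the complex of the two partners. Beside it stands a 15.2 kcal/mol barrier at ωB97M-V/def2-TZVP//B3LYP-D3(BJ)/def2-SVP in the gas phase, in electronic energy, above the complex of the two partners.

And how far have the two forming bonds come at that saddle point, judged by bond order? The two forming bonds have made 23% of their change in bond order at the transition state, on average: by that measure (under 40% early, over 60% late) it is early; where it lies on the way, in per cent of the stretch, is another measure. The path has a single stage.

Now C4-C9 and C5-N2 once more, on the far side of the pass: what are their lengths and bond orders there? The point at 97% of the stretch of the path in which the bonds change has an electronic energy at B3LYP-D3(BJ)/def2-SVP in the gas phase of 41.7 kcal/mol below the complex of the two partners, with 1.71 Å for C4-C9 (bond order 0.90), 1.45 Å for C5-N2 (1.02).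

From the point at 97% of that stretch the energy has 18.2 kcal/mol yet to fall to the minimum at the product end of the path. The whole path carries a -59.9 kcal/mol reaction energy at B3LYP-D3(BJ)/def2-SVP in the gas phase, in electronic energy, between the minima at the two ends of the path.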